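Look at the groups on the reacting atoms in this reaction: `C[Si:8](C)(C)[C@@H:3]1[CH:4]=[CH:5][CH:6]=[C:9]1c1ccoc1>>C[Si:8](C)(C)[C@H:4]1[CH:3]=[C:9](c2ccoc2)[CH:6]=[CH:5]1`. As drawn, from left to right, this step is a [1,5]-sigmatropic shift of a silyl group around a cyclopentadiene ring.

What sits on the ring in the reactant? Five carbons make up the ring: C3, C4, C5, C6 and C9. C3 is the one saturated ring carbon, and it bears a hydrogen and the trimethylsilyl group, joined through Si8. Its two ring neighbours are C4 and C9. C9 carries the other substituent, a furan ring attached through a carbon that has no bond to the furan oxygen. C4, the atom that receives the silicon, bears a hydrogen and no other group. C5 and C6 each bear a hydrogen as well.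

Where are the double bonds? As drawn, C4-C5 and C6-C9 are double, with the single bond C5-C6 between them, and C3-C9 is single.

Which bonds change, then? The silyl group passes from C3 to its neighbour C4: Si8-C3 breaks and Si8-C4 forms. In the same step, C3-C9 rises to a double bond and C5-C6 rises to a double bond, while C4-C5 drops to a single bond and C6-C9 drops to a single bond.

And what is new in the product? C9 keeps the furan ring and now stands one ring atom away from the silyl-bearing carbon. C4 is the new saturated ring carbon, with the silyl group and its hydrogen.

Barriers from the reactant at its lowest located minimum, in electronic energy, in the gas phase, on geometries optimised at B3LYP-D3(BJ)/def2-SVP. This step's barrier reads 15.5 kcal/mol at B3LYP-D3(BJ)/def2-SVP and 15.7 kcal/mol at B3LYP-D3(BJ)/def2-TZVP, a move by +0.2 kcal/mol. Over 212 steps of the class, computed alike, that change has a median of -0.1 kcal/mol; its middle eight tenths run from -0.5 kcal/mol to +0.3 kcal/mol: this step lies inside that span. The class's median move, -0.1 kcal/mol, is small: what counts on a next step of this class computed alike is the allowance: the barrier at B3LYP-D3(BJ)/def2-SVP with the median added came within 0.4 kcal/mol of the barrier at B3LYP-D3(BJ)/def2-TZVP in eight of ten or more of these steps. This step's own sum, 15.4 kcal/mol, misses its barrier at B3LYP-D3(BJ)/def2-TZVP by 0.3 kcal/mol: within the allowance.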